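The question is how high the barrier of the step `O=C[C@]1(Cl)C[C@H:9]2[C:6](=O)[O:1][C@@H:7]1[CH:5]=[CH:3]2>>O=[C:6]=[O:1].O=C[C@]1(Cl)C[CH:9]=[CH:3][CH:5]=[CH:7]1` lies and what that number means. C7 carries the ring oxygen O1 and stands next to the ring carbon that bears chlorine and the aldehyde group. C9 carries the lactone carbonyl carbon C6 and stands next to the ring methylene group. C3 and C5 share the ring double bond, with C3 bonded to C9 and C5 bonded to C7. The step drawn here, read from left to right, is a retro-Diels-Alder loss of carbon dioxide from the bicyclic adduct of a 2-pyrone and an alkene. As drawn, C9-C6 and C7-O1 break, O1-C6 rises to a double bond, C9-C3 rises to a double bond, C5-C7 rises to a double bond, and C3-C5 drops to a single bond. The ring that remains is a cyclohexadiene with chlorine and the aldehyde group on one carbon.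

From the structures one would expect both bonds to break in a single cyclic event. The forecaster reasoned that the lactone carbonyl would already hold part of the double bonds of carbon dioxide and that this would ease the departure. The forecaster judged the carbon bearing chlorine and the aldehyde group to be of secondary importance. It expected a barrier usual for thermally accessible losses of carbon dioxide. The forecaster thought that the step would run downhill in electronic energy. It reasoned that the double bonds gained in carbon dioxide and the new conjugated diene would outweigh the two single bonds lost.

Unless something else is named, an energy here is an electronic energy at ωB97M-V/def2-TZVP on geometries from B3LYP-D3(BJ)/def2-SVP in the gas phase and a barrier is counted from the reactant at its lowest located minimum. The calculation finds a barrier of 40.5 kcal/mol in electronic energy above the reactant at its lowest located minimum at ωB97M-V/def2-TZVP//B3LYP-D3(BJ)/def2-SVP in the gas phase. The blind forecast of 32.0 kcal/mol for the barrier in electronic energy above the reactant at its lowest located minimum at ωB97M-V/def2-TZVP//B3LYP-D3(BJ)/def2-SVP in the gas phase lies 8.5 kcal/mol under the calculated value.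

Zero-point energy comes next, and the saddle point then stands at a barrier of 38.0 kcal/mol in electronic energy with zero-point energy above the reactant at its lowest located minimum at ωB97M-V/def2-TZVP//B3LYP-D3(BJ)/def2-SVP in the gas phase. The enthalpy count gives a barrier of 38.4 kcal/mol in enthalpy above the reactant at its lowest located minimum at ωB97M-V/def2-TZVP//B3LYP-D3(BJ)/def2-SVP in the gas phase. For the free energy with harmonic modes, the answer is a barrier of 37.6 kcal/mol in free energy (harmonic, 1 atm) above the reactant at its lowest located minimum at ωB97M-V/def2-TZVP//B3LYP-D3(BJ)/def2-SVP in the gas phase. Treating the low modes after Grimme yields a barrier of 37.7 kcal/mol in free energy (low modes after Grimme, 1 atm) above the reactant at its lowest located minimum at ωB97M-V/def2-TZVP//B3LYP-D3(BJ)/def2-SVP in the gas phase. The standard state of a free energy for dissolved species is the fixed reference concentration at which every species is counted. Referred to the molar standard state, the harmonic free energy has a barrier of 37.6 kcal/mol in free energy (harmonic, 1 M) above the reactant at its lowest located minimum at ωB97M-V/def2-TZVP//B3LYP-D3(BJ)/def2-SVP in the gas phase. With the low modes after Grimme, that standard state gives a barrier of 37.7 kcal/mol in free energy (low modes after Grimme, 1 M) above the reactant at its lowest located minimum at ωB97M-V/def2-TZVP//B3LYP-D3(BJ)/def2-SVP in the gas phase.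

Where the step leads is the last question. The path ends with a reaction energy that comes to -8.9 kcal/mol in electronic energy between the minima at the two ends of the path at ωB97M-V/def2-TZVP//B3LYP-D3(BJ)/def2-SVP in the gas phase. The calculation also has a reaction energy that comes to -13.8 kcal/mol in electronic energy between the minima at the two ends of the path at B3LYP-D3(BJ)/def2-SVP in the gas phase. The step shows a reaction energy that comes to -5.4 kcal/mol in electronic energy between the separate, relaxed molecules of the two sides at ωB97M-V/def2-TZVP//B3LYP-D3(BJ)/def2-SVP in the gas phase. The blind forecast of -12.0 kcal/mol for the reaction energy in electronic energy between the separate, relaxed molecules of the two sides at ωB97M-V/def2-TZVP//B3LYP-D3(BJ)/def2-SVP in the gas phase lies 6.6 kcal/mol under the calculated value.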